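What happens along `[CH:7]#[N+:6][O-:1].COC(=O)[C:9](OC(C)=O)=[CH2:4]>>COC(=O)[C@@:9]1(OC(C)=O)[O:1][N:6]=[CH:7][CH2:4]1`, and how high is its barrier?

The ring of atoms in which the bonds change has five members at the transition state: O1, N6, C7, C4 and C9. Three of these atoms come from the nitrile oxide, a straight chain of carbon, nitrogen and oxygen. C7 carries one hydrogen and is triple-bonded to N6, N6 bears a formal positive charge, and O1 bears a formal negative charge. The other two atoms come from the alkene, whose carbon-carbon double bond is C4-C9. C4 is a methylene end with two hydrogens. C9 carries both substituents, a methyl ester group and an acetoxy group.

Now read the ends. The chain ends in C7 and O1, and the double bond ends in C4 and C9, so two new bonds can close a ring. The product as drawn tells which end meets which: C7 is bonded to the methylene carbon C4, and O1 is bonded to the substituted carbon C9. In that product, C4-C9 is a single bond and C7-N6 is a double bond, and the formal charges on N6 and O1 are gone. The product has a five-membered ring. C9 now has four different neighbours, namely O1, C4, the ester carbon and the acetoxy oxygen, and the product is drawn as one of its two mirror forms. What remains open is the height of the climb to the saddle point, which the drawn structures cannot give.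

Each number in a solvent rests on single points at the gas-phase geometries, in electronic energy at B3LYP-D3(BJ)/def2-SVP, and is set against the gas phase; the barrier is counted from the complex of the two partners; up to 0.5 kcal/mol counts as about the same. For this step the calculation finds a barrier of 12.5 kcal/mol in the gas phase. The ester group and the acetoxy group stay on C9 from reactant to product. With the conductor-like model, acetonitrile raises the barrier by 0.1 kcal/mol; toluene raises it by 0.1 kcal/mol: both count as about the same as in the gas phase. The hydrogen on C7 stays on C7 as well. With SMD, acetonitrile lowers the barrier by 0.3 kcal/mol; toluene leaves it unchanged to the tenth of a kcal/mol: both count as about the same as in the gas phase. Which of the two continuum models is used, the conductor-like one or SMD, moves the barrier by no more than 0.5 kcal/mol for either solvent. By charge is meant the IAO charge. The labelled atoms are O1, N6 and C7 of the nitrile oxide and C4 and C9 of the alkene; at them C7-C4 and O1-C9 form, C7-N6 goes from a triple to a double bond, and C4-C9 drops to a single bond. Signs aside, the labelled atoms bear 0.17 e less charge at the transition state than at the reactant end of the path. Take 100 steps computed alike whose labelled atoms bear over 0.10 e less charge, signs aside, at the transition state: acetonitrile in the conductor-like model lowers the barrier in 31 of them, leaves it about the same in 37 and raises it in 32; this step is among the 37 with about the same barrier; in SMD acetonitrile leaves this step's barrier about the same.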